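`O=[C:2]1[CH2:1][CH:6]=[CH:7][CH2:3][O:5]1>>O=[C:2]=[O:5].[CH2:1]=[CH:6][CH:7]=[CH2:3]`

`CC(=O)c1ccc([C:6]2=[CH:7][CH2:3][O:5][C:2](=O)[CH2:1]2)cc1>>CC(=O)c1ccc([C:6]([CH:7]=[CH2:3])=[CH2:1])cc1.O=[C:2]=[O:5]`

Read from left to right, both reactions drawn here are of one class: each is a retro-hetero-Diels-Alder loss of carbon dioxide from a 3,6-dihydro-2-pyranone to a diene.

The single change between the two structures sits on C6: the hydrogen member carries a hydrogen there, and the 4-acetylphenyl member carries a 4-acetylphenyl group, a benzene ring bonded to C6 with an acetyl group on the ring carbon opposite. Each starting material is a six-membered cyclic ester. Walking round the ring from the carbonyl carbon C2, you meet the methylene C1, then C6 and C7 joined by the ring double bond, then the methylene C3, then the ring oxygen O5, which is bonded back to C2. In both reactions the ring comes apart at two bonds: C1-C2 breaks and C3-O5 breaks. No new bond joins atoms that were apart. The rest is a reshuffle of bonds already in place: C1-C6 rises to a double bond, C7-C3 rises to a double bond, C6-C7 drops to a single bond, and O5-C2 rises to a double bond. C6 keeps both its neighbours in the chain, and the changed group stands on this atom, right next to C1, which loses its bond to C2. The acetyl group sits out on the benzene ring, away from all the reacting atoms. C2 leaves with its two oxygens as carbon dioxide. The four carbons C1, C6, C7 and C3 remain as a diene chain: plain butadiene from the hydrogen member, and butadiene with the 4-acetylphenyl group on the inner carbon C6 from the 4-acetylphenyl member.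

Two barriers that lie 1.0 kcal/mol or less apart count as too close to call; the kind of energy and the medium stay the same throughout: electronic energy, in the gas phase; the two barriers have one kind of zero: the reactant at its lowest located minimum; both levels are asked on one set of geometries, optimised at B3LYP-D3(BJ)/def2-SVP.

At B3LYP-D3(BJ)/def2-SVP one finds a barrier of 40.3 kcal/mol for the hydrogen member and of 37.1 kcal/mol for the 4-acetylphenyl member: the two lie 3.2 kcal/mol apart, and the 4-acetylphenyl member has the lower barrier.

At B3LYP-D3(BJ)/def2-TZVP the barrier is 37.3 kcal/mol for the hydrogen member and 34.1 kcal/mol for the 4-acetylphenyl member, a gap of 3.2 kcal/mol with the 4-acetylphenyl member as the lower.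

Going from B3LYP-D3(BJ)/def2-SVP to B3LYP-D3(BJ)/def2-TZVP, the barrier of the hydrogen member moves by -3.0 kcal/mol, that of the 4-acetylphenyl member by -3.0 kcal/mol: taken as the 4-acetylphenyl member's barrier less the hydrogen member's, the gap is -3.2 kcal/mol before the change and after, no move to the tenth.

Taking the counted pairs of the class together, 387 pairs of 306 reactions, the sizes of the moves have these medians: 3.0 kcal/mol for a barrier, 0.4 kcal/mol for a gap; for eight of ten gaps the move is 0.8 kcal/mol or less; the order that is called at B3LYP-D3(BJ)/def2-SVP, in 267 pairs, stands at B3LYP-D3(BJ)/def2-TZVP in 244, is turned round in none and is too close to call in 23; this pair is among those counted.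

Turning to a further pair of the class, what the gap is at B3LYP-D3(BJ)/def2-SVP serves as the estimate at B3LYP-D3(BJ)/def2-TZVP, and 0.8 kcal/mol is what eight of ten keep within; a barrier by itself moves by 3.0 kcal/mol in the median, at least twice as far as a gap (0.4 kcal/mol); the 0.8 kcal/mol comes from the spread of the gaps' moves and holds nothing of the error of either level.

For this pair the gap's move is 0.0 kcal/mol: within the 0.8 kcal/mol of eight in ten; and the order stands: the lower barrier is the 4-acetylphenyl member's at B3LYP-D3(BJ)/def2-SVP and at B3LYP-D3(BJ)/def2-TZVP.

How often such an estimate holds was counted on some computed cases of the class; for further cases it may hold less often.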